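How high is the barrier for this step: `[c:9]1([cH:11][cH:1][c:10](cc1[C@]1(O)C(Nc2cccc(C(F)(F)F)c12)=O)Cl)[O:2][C:5]([CH:6]=[CH2:3])(C)C>>c1(cccc2c1[C@](C(N2)=O)(O)C1=C[C:10](=[CH:1][C@H:11]([C:9]1=[O:2])[CH2:3][CH:6]=[C:5](C)C)Cl)C(F)(F)F`? This is the Claisen rearrangement of an allyl aryl ether.

Start with the drawing. In the reactant, O2 links the ring carbon C9 to C5, and C5 carries two methyl groups and the vinyl unit C6-C3. C3 is the terminal carbon of that unit. One ring carbon next to C9 is C11, which bears a hydrogen. The other ring carbon next to C9 carries a carbon with a hydroxyl group. That carbon belongs to a five-membered lactam ring, fused to a benzene ring with a trifluoromethyl group. Going on from C11, the ring reaches C1 and then C10, which bears chlorine.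

Now compare the two sides. C3-C11 forms and C5-O2 breaks. In the product, C11 bears both its hydrogen and the new chain. O2-C9 rises to a double bond, giving a ketone. C6-C5 becomes double and C3-C6 becomes single. In the ring, C1-C10 turns into a double bond, while C9-C11 and C11-C1 drop to single bonds.

How long are the two reacting bonds at the transition state? The computed structure shows lengths of 2.21 Å for C3-C11 and 2.16 Å for C5-O2 at the saddle. Beside these, the reactant has a C5-O2 distance of 1.45 Å in the path's first minimum and the product has C3-C11 at 1.57 Å at the end of the path.

How much bonding do these two pairs of atoms share at the transition state? One note on the measure: the bond orders are Wiberg's, computed with GFN2-xTB. The transition state has C3-C11 with a bond order of 0.30 in the transition structure and C5-O2 with a bond order of 0.25. At the oxygen there is O2-C9 with a bond order of 1.44. The three-carbon chain has C6-C5 with a bond order of 1.39 and C3-C6 with a bond order of 1.51. Around the ring, the calculation shows C9-C11 with a bond order of 1.20, C11-C1 with a bond order of 1.29 and C1-C10 with a bond order of 1.52.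

That brings back the opening question. OrbMol v2 (a neural network potential) gave energies and structures. Before any energy comes in, barriers count from the path's first minimum, as gas-phase electronic energy, where nothing else is named. The computation returns a barrier of 37.1 kcal/mol. The path started from a single initial conformer.

And where does the step finish? Computed, it carries an 8.9 kcal/mol reaction energy between the two end minima. The potential imitates ωB97M-V with def2-TZVPD. To match DFT on similar steps, the energy of the saddle point was lowered by three tenths of a kcal/mol.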